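On the board we have `C[C:3](=O)[C:5](=[O:4])/[C:1](N)=[CH:8]\[NH2:7]>>C[C:3](=O)[C@H:8]([C:1](N)=[C:5]=[O:4])[NH2:7]`. As drawn, the reactant is an acyclic chain: a methyl ketone joined directly to a second carbonyl carbon, which carries an alkene with an amino group on each alkene carbon. The product is a ketene whose inner carbon bears an amino group and a saturated carbon holding the acetyl group and the other amino group. C3-C8 forms and C5-C3 breaks.

Reactant end of the path, transition state, product end: in that order, the labelled atoms' IAO charges, at B3LYP-D3(BJ)/def2-SVP, in e: C3 0.36, 0.25, 0.36; C5 0.24, 0.27, 0.35; C1 -0.03, -0.10, -0.09; C8 0.01, 0.04, -0.03; N7 -0.42, -0.40, -0.55; O4 -0.47, -0.38, -0.28.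

C3 is the carbonyl carbon of the acetyl group, the carbon that carries the methyl group, and it is the atom that changes its carbon neighbour in this step. For this migrating acyl carbon, at the transition state C3 is more negative than at the reactant end of the path, by 0.11 e, and than at the product end, by 0.11 e.

Once more in the order reactant end of the path, transition state, product end, the bonds that change have these Wiberg orders (IAO basis, at B3LYP-D3(BJ)/def2-SVP): C3-C8 0.00, 0.31, 0.93; C5-C3 0.95, 0.39, 0.00; C5-C1 1.16, 1.49, 1.65; C5-O4 1.64, 1.76, 2.02; C1-C8 1.46, 1.04, 0.95; N7-C8 1.35, 1.32, 1.02.

C5-C3 is the link between the two carbonyl carbons of the reactant, and C3-C8 is the link from the acetyl carbon to the alkene end that bears the hydrogen and the amino nitrogen N7. For these two bonds, at the transition state C5-C3, which breaks, has gone through 60% of its change in bond order, the most among the bonds that form or break, and C3-C8, which forms, through 33%, the least.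

Both of these bonds end at C3. Added up over the changing bonds that end at one atom, the Wiberg orders at the reactant end of the path, at the transition state and at the product end come to: C3 (C3-C8 and C5-C3): 0.95, 0.70, 0.93, lowest at the transition state. Where a labelled atom with two or more changing bonds is more negative at the transition state than at either end of the path, the sum of these bonds' orders is lowest at the transition state, by 0.10 or more against both ends, in 95 of every 100 such atoms in the steps computed for this set as this one was, neither lowest nor highest by that much in 5, and highest in 0; C3 belongs to the 95 with the lowest sum at the transition state.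

With the acetyl group held between C5 and C8 in the four-membered ring of the transition state, the calculation gives a barrier in electronic energy above the minimum at the reactant end of the path at ωB97M-V/def2-TZVP//B3LYP-D3(BJ)/def2-SVP in the gas phase that comes to 67.4 kcal/mol.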